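The drawing `COC(=O)[CH:5]=[N+:9]=[N-:4].CC[C:2](C)=[S:3]>>CC[C@:2]1(C)[N:4]=[N:9][C@H:5](C(=O)OC)[S:3]1` places one hydrogen and a methyl ester group on C5, the carbon end of the diazo unit, and a methyl and an ethyl group on C2, the carbon of the thioketone, whose double bond runs to S3. The step drawn here, read from left to right, is a 1,3-dipolar cycloaddition of a diazo compound to a thiocarbonyl group. In the diazo compound, N9 bears the formal positive charge and the terminal N4 bears the formal negative charge. Two new bonds form, C5-S3 and N4-C2: the carbon end of the diazo unit joins sulfur, and its terminal nitrogen joins the thiocarbonyl carbon. C5-N9 drops to a single bond, and S3-C2 drops to a single bond. The product is a five-membered ring of C2, N4, N9, C5 and S3 that carries no formal charge, and C2 and C5 are each drawn with a defined configuration. At the saddle point the reacting atoms form a ring of five atoms, and the ester carbonyl group is s-cis, its oxygen on the same side of its bond to C5 as the double bond C5-N9. The zero of every barrier is the separated molecules; barriers are told in electronic energy, at B3LYP-D3(BJ)/def2-SVP; every structure stays as optimised in the gas phase; a solvent model changes the energy alone. This step's barrier is 5.0 kcal/mol in the gas phase and 6.1 kcal/mol in a conductor-like polarizable continuum model of toluene, and the shift is +1.1 kcal/mol. Looking at all 46 counted steps of this class, the same change of medium shifts the barrier by +0.9 kcal/mol in the median, and by +0.4 kcal/mol to +1.4 kcal/mol in eight of ten; this step belongs to those counted and lies within that span. As for a further step of this class, the class's rule gives that step's barrier in the conductor-like model of toluene as the one in the gas phase plus 0.9 kcal/mol; the margin on that is 0.5 kcal/mol (so far does the span reach from its median); the margin takes up the spread of the shift: how near a continuum model comes to a real solvent is another matter; the margin of this class is larger than half of its median shift (0.5 kcal/mol against 0.9 kcal/mol): in eight of ten counted steps the barrier shifts the same way, by +0.4 kcal/mol at one end and +1.4 kcal/mol at the other. With this step's own numbers the rule reads 5.0 kcal/mol plus 0.9 kcal/mol, or 5.9 kcal/mol; computed in the conductor-like model of toluene, the barrier is 6.1 kcal/mol; the two lie 0.2 kcal/mol apart, inside the margin; without the 0.9 kcal/mol of the rule the gap is 1.1 kcal/mol.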